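I start with the drawing. The step is `CC(C)[C:1](=[O:7])/[CH:2]=[CH:9]\[O:8][Si:5](C)(C)C>>CC(C)/[C:1]([O:7][Si:5](C)(C)C)=[CH:2]/[CH:9]=[O:8]`. On the left, Si5 carries three methyl groups and sits on O8. O8 is bonded to C9, and C9 is double-bonded to C2. C2 is joined to C1, which bears an isopropyl group and the carbonyl oxygen O7. On the right, Si5 sits on O7, and the isopropyl group is still on C1. So the silyl group has changed oxygens.

Now I list the bond changes. O7-Si5 forms. O8-Si5 breaks. C1-C2 rises to a double bond, and C2-C9 drops to a single bond. C9-O8 rises to a double bond, and O7-C1 drops to a single bond. Each side has one carbon-carbon double bond, one carbon-oxygen double bond and one silicon-oxygen bond.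

As drawn, from left to right, this step is a 1,5-shift of a silyl group between the two oxygens of a silyl enol ether of a 1,3-dicarbonyl compound.

The saddle point and the minima on both sides were optimised at B3LYP-D3(BJ)/def2-SVP. Every other level here is a single point on those structures. I have three questions. How high is the barrier? What reaction energy goes with these two sides? How far do the numbers differ between levels?

I need a convention before any energy: barriers are counted from the reactant at its lowest located minimum; unless something else is named they are given in electronic energy, in the gas phase, at B3LYP-D3(BJ)/def2-SVP. I begin with the level of the geometry, where the step has a 10.7 kcal/mol barrier in electronic energy above the reactant at its lowest located minimum at B3LYP-D3(BJ)/def2-SVP in the gas phase. Its two sides are separated by a -0.1 kcal/mol reaction energy in electronic energy between the separate, relaxed molecules of the two sides at B3LYP-D3(BJ)/def2-SVP in the gas phase.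

I turn to the next level, where the step has a 10.3 kcal/mol barrier in electronic energy above the reactant at its lowest located minimum at M06-2X/6-31G(d)//B3LYP-D3(BJ)/def2-SVP in the gas phase. Its two sides come with a 0.0 kcal/mol reaction energy in electronic energy between the separate, relaxed molecules of the two sides at M06-2X/6-31G(d)//B3LYP-D3(BJ)/def2-SVP in the gas phase. Now I set this barrier against the one from the geometry's own level: in electronic energy in the gas phase, the change from B3LYP-D3(BJ)/def2-SVP to M06-2X/6-31G(d)//B3LYP-D3(BJ)/def2-SVP moves the barrier, counted from the reactant at its lowest located minimum, by 0.4 kcal/mol, which counts as about the same.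

I turn to the last level, where the step has a 12.2 kcal/mol barrier in electronic energy above the reactant at its lowest located minimum at ωB97X-D/def2-TZVP//B3LYP-D3(BJ)/def2-SVP in the gas phase. Its two sides come with a -0.1 kcal/mol reaction energy in electronic energy between the separate, relaxed molecules of the two sides at ωB97X-D/def2-TZVP//B3LYP-D3(BJ)/def2-SVP in the gas phase. I make the same check against the geometry's own level: in electronic energy in the gas phase, the change from B3LYP-D3(BJ)/def2-SVP to ωB97X-D/def2-TZVP//B3LYP-D3(BJ)/def2-SVP raises the barrier, counted from the reactant at its lowest located minimum, by 1.5 kcal/mol.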